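In the alpha-oxoketene `C[C:5](=[O:1])[CH:2]=[C:6]=[O:10]`, the reacting oxygen O1 belongs to an acetyl group: it is double-bonded to C5, and C5 carries a methyl group and is joined to C2. C2 bears one hydrogen and is double-bonded to C6, which is in turn double-bonded to the terminal oxygen O10. In the imine `C/[N:4]=[CH:3]/c1ccc(F)cc1`, N4 carries a methyl group, C3 carries one hydrogen and a para-fluorophenyl group, and a double bond joins N4 and C3. The step as drawn is `C[C:5](=[O:1])[CH:2]=[C:6]=[O:10].C/[N:4]=[CH:3]/c1ccc(F)cc1>>C[C:5]1=[CH:2][C:6](=[O:10])[N:4](C)[C@@H:3](c2ccc(F)cc2)[O:1]1`. The step drawn here, read from left to right, is a [4+2] cycloaddition of an alpha-oxoketene with an imine to a 2,3-dihydro-1,3-oxazin-4-one.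

The product `C[C:5]1=[CH:2][C:6](=[O:10])[N:4](C)[C@@H:3](c2ccc(F)cc2)[O:1]1` is a single molecule that holds every atom of both reactants. It contains a six-membered ring with one oxygen and one nitrogen in it. Read from O1, this ring runs through C5, C2, C6, N4 and C3 and back to O1. Two bonds are new on the product side: O1-C3 forms, joining the acetyl oxygen to the imine carbon, and C6-N4 forms, joining the carbonyl carbon C6 to the imine nitrogen. What is gone on the product side is three double bonds. O1-C5 drops to a single bond, C2-C6 drops to a single bond, and C3-N4 drops to a single bond. C5-C2, drawn single in the alpha-oxoketene, rises to a double bond. O1 now has two single bonds, to C5 and C3, and N4 has three, to C3, C6 and its methyl group. C3 bears four different groups, hydrogen, the para-fluorophenyl group, O1 and N4, and the product is drawn with one configuration at this stereocentre.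

By reaction energy is meant the difference between the separate, relaxed molecules of the two sides; the energies are electronic, in the gas phase; the geometries come from B3LYP-D3(BJ)/def2-SVP and stay the same at both levels. This step's reaction energy reads -37.9 kcal/mol at B3LYP-D3(BJ)/def2-SVP and -29.3 kcal/mol at B3LYP-D3(BJ)/def2-TZVP; that is a shift of +8.6 kcal/mol. In this class, with 40 steps counted, shifts run from +8.6 kcal/mol to +12.3 kcal/mol in eight cases of ten, with a median of +11.1 kcal/mol; this step, one of those counted, lies at the lower end of that span. Given a further step of the class, its reaction energy at B3LYP-D3(BJ)/def2-SVP plus 11.1 kcal/mol stands for the one at B3LYP-D3(BJ)/def2-TZVP, allowing 2.5 kcal/mol, as far as that span reaches from the median; such a margin covers the move from one level to the other and says nothing of the error left at the second. Applied to this step, the rule turns -37.9 kcal/mol into -26.8 kcal/mol (plus 11.1 kcal/mol); at B3LYP-D3(BJ)/def2-TZVP the calculation gives -29.3 kcal/mol, 2.5 kcal/mol away, inside the margin.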